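The ring of atoms in which the bonds change is the thing to find in this step, and the structures hold it: `[CH2:8]=[N+:7]=[N-:9].C/[CH:2]=[N:6]/c1ccc(Cl)cc1>>C[C@H:2]1[CH2:8][N:7]=[N:9][N:6]1c1ccc(Cl)cc1`.

The step drawn here, read from left to right, is a 1,3-dipolar cycloaddition of a diazo compound to an imine.

At the saddle point the reacting atoms form a ring of five: C8, N7, N9, N6 and C2. Three of them belong to diazomethane, a chain of one carbon and two nitrogens. C8 is its methylene end, with two hydrogens, and it is double-bonded to N7. N7 carries the formal plus charge and is double-bonded to the terminal nitrogen N9, which carries the formal minus charge.

The other two belong to the imine. C2 is the imine carbon, with one hydrogen and a methyl group on it, and it is double-bonded to N6. N6 bears the aryl group, a benzene ring with a chlorine para to N6. The imine is drawn as the E isomer, with the methyl group and the aryl group trans across the double bond. The chlorine stands outside the reacting atoms, and so do the methyl group and the aryl ring.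

Two bonds form. C8-C2 is a new bond that joins the methylene carbon to the imine carbon, and N9-N6 is a new bond that joins the terminal nitrogen to the imine nitrogen. C8-N7 drops to a single bond, and C2-N6 drops to a single bond. Every atom of both molecules stays in the product.

What is new in the product is a five-membered ring of two carbons and three nitrogens in a row, with the formal charges gone. C8 is now a ring methylene, N6 holds the aryl group with three single bonds, and C2 is a stereocentre, drawn as one hand.

Both barriers count from the separated molecules, at B3LYP-D3(BJ)/def2-SVP, with geometries and harmonic frequencies of that level, as ideal gases at 298.15 K and 1 atm each; in this class two molecules meet at the saddle point.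

From electronic to Gibbs free energy a barrier adds three changes: zero-point energy, thermal enthalpy, and entropy times minus the temperature.

This reaction's barrier: 13.6 kcal/mol in electronic energy, 27.2 kcal/mol in free energy; the correction is +13.6 kcal/mol.

The entropy term alone comes to +12.5 kcal/mol: at the saddle point two molecules move as one unit, and free motion has turned into vibration.

54 reactions counted for the class: a median correction of +14.7 kcal/mol, four in five between +13.8 kcal/mol and +15.8 kcal/mol; here it lies under that range.

Adding 14.7 kcal/mol to the electronic barrier of each of these reactions gave the one in free energy to within 1.1 kcal/mol in at least four cases in five: the margin to keep.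

For this reaction the sum is 28.3 kcal/mol, the computed barrier 27.2 kcal/mol: a gap of 1.1 kcal/mol, inside the margin; the margin is the longer of that range's two sides from the median, so a reaction beyond the end nearer the median can still lie inside it.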